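`[CH:3]#[N+:5][O-:7].CS[C:9]1=[CH:8]C(=O)CCC1`

The ring in which the bonds change holds five atoms, C3, N5, O7, C9 and C8, and they come from the two molecules of the reaction `[CH:3]#[N+:5][O-:7].CS[C:9]1=[CH:8]C(=O)CCC1>>CS[C@@:9]12CCCC(=O)[C@@H:8]1[CH:3]=[N:5][O:7]2`. The step drawn here, read from left to right, is a 1,3-dipolar cycloaddition of a nitrile oxide to an alkene. One molecule, `[CH:3]#[N+:5][O-:7]`, is a short chain: C3 carries one hydrogen and is joined by a triple bond to N5, which bears a formal positive charge, and N5 is joined by a single bond to O7, which bears a formal negative charge. The other, `CS[C:9]1=[CH:8]C(=O)CCC1`, is a six-membered ring with a ketone group. In that ring C8 stands next to the ketone carbon and is joined by a double bond to C9, and C9 carries the methylsulfanyl group. As drawn, two bonds form: C3-C8 joins the carbon of the chain to the ring, and O7-C9 joins the oxygen of the chain to the ring carbon that carries sulfur. C8-C9 drops to a single bond, and C3-N5 is drawn as a double bond in `CS[C@@:9]12CCCC(=O)[C@@H:8]1[CH:3]=[N:5][O:7]2`. The new ring shares C8-C9 with the old one, and C9 is bonded to both sulfur and oxygen. Left open by the drawing are the place of the transition state, its height and the sequence in which the two new bonds arise.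

From this point on, here the level is B3LYP-D3(BJ)/def2-SVP in the gas phase, energies are told in electronic energy and a barrier is measured from the complex of the two partners, save where something else is named. Throughout, by bond order is meant the Wiberg bond order in the IAO basis, by charge the IAO charge. Where on the path does the transition state lie? The transition state comes at 26% of the stretch of the path in which the bonds change. The atoms to look at there are C3 and C8, then O7 and C9. At 26% of the stretch of the path in which the bonds change, the electronic energy at B3LYP-D3(BJ)/def2-SVP in the gas phase is 17.6 kcal/mol above the complex of the two partners, with C3-C8 at 2.08 Å (bond order 0.35), O7-C9 at 2.54 Å (0.18). How high is the barrier? The calculation gives a barrier that comes to 17.6 kcal/mol above the complex of the two partners, in electronic energy at B3LYP-D3(BJ)/def2-SVP in the gas phase. Beside it stands a barrier that comes to 20.3 kcal/mol above the complex of the two partners, in electronic energy at ωB97M-V/def2-TZVP//B3LYP-D3(BJ)/def2-SVP in the gas phase. How far have the bond changes come at the transition state? Judged by how far the bond changes have come at the transition state, 27% on average (under 40% early, over 60% late), the transition state is early; the per cent of the stretch says where it lies on the way, which is another measure. Which of the two new bonds has come further there? At the transition state, O7-C9 is less advanced than C3-C8. The path runs in one stage.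

Do C3-C8 and O7-C9 change together or one after the other? Along the path C3-C8 changes before O7-C9. At what place in the stretch does each bond reach half of its change? C3-C8 reaches half of its change at 33% of the stretch of the path in which the bonds change, and O7-C9 reaches half of its change at 61% of that stretch. The bonds to look at next are C3-C8 and O7-C9 once again. At 97% of the stretch of the path in which the bonds change, the electronic energy at B3LYP-D3(BJ)/def2-SVP in the gas phase is 20.0 kcal/mol below the complex of the two partners, with C3-C8 at 1.52 Å (bond order 0.97), O7-C9 at 1.59 Å (0.82). The point at 97% of that stretch is not the path's end: its energy stands 6.8 kcal/mol above the minimum at the product end of the path. The step has a -26.8 kcal/mol reaction energy between the minima at the two ends of the path, in electronic energy at B3LYP-D3(BJ)/def2-SVP in the gas phase. This step's reaction energy is better taken from ωB97M-V/def2-TZVP, which on the same geometries gives -36.8 kcal/mol.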